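`O=[C:7]1[CH:2]=[CH:4][C@@H:8]1Oc1ccccc1`

C7-C8 breaks, and nothing forms between atoms that were unbonded. C7-C2 rises to a double bond. C4-C8 rises to a double bond. C2-C4 drops to a single bond. Whole change, for my own reference: `O=[C:7]1[CH:2]=[CH:4][C@@H:8]1Oc1ccccc1>>O=[C:7]=[CH:2]/[CH:4]=[CH:8]/Oc1ccccc1`.

The reactant is `O=C1C=C[C@@H]1Oc1ccccc1`, a ketone built on a four-membered carbocycle, with one double bond in the ring and a phenoxy group on the ring's saturated carbon. With labels: `O=[C:7]1[CH:2]=[CH:4][C@@H:8]1Oc1ccccc1`. Going round the ring: C7 is the carbonyl carbon, C2 is bonded to it, C4 comes next, and C8 closes back onto C7. C2 and C4 carry one hydrogen each and no other group. C8 carries one hydrogen and the ether oxygen of the phenoxy group, and it is the only stereocentre drawn. So the phenoxy group sits directly on one end of the bond that breaks, and the carbonyl carbon is the other end.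

The product is `O=C=C/C=C/Oc1ccccc1`, labelled `O=[C:7]=[CH:2]/[CH:4]=[CH:8]/Oc1ccccc1`: one molecule in, one molecule out, same atoms, and an open chain with no small ring left. Reading along the chain: carbonyl oxygen, C7, C2, C4, C8, ether oxygen, phenyl ring. C7 ends up with two double bonds, one to its oxygen and one to C2, which makes a cumulated carbon-carbon-oxygen end. C2 and C4 each keep their hydrogen and are now the link between two double bonds. C8 keeps its hydrogen and the phenoxy group, so that group ends up on the far terminal carbon of the chain, as an enol ether. C8 is no longer a stereocentre; the stereo information in the product is the double bond at C8, drawn trans. The phenyl ring and its oxygen are the same on both sides of the arrow.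

For this reaction's class there is a card, counted over 35 reactions that we computed ourselves; as drawn, each is an electrocyclic ring opening of a cyclobutenone to a vinylketene, and each has a path that joins its two ends; all of them are computed here along the path that forms the new stereogenic double bond in the (E) form, have a group bound through O, N, S or Se as their varied group, and have 12 to 16 non-hydrogen atoms in all. The level is ωB97M-V/def2-TZVP//B3LYP-D3(BJ)/def2-SVP in the gas phase, the energies are electronic, and a barrier counts from the minimum at the reactant end of the path. On the card the middle eight tenths of the barriers run from 22.3 kcal/mol to 35.6 kcal/mol, around a median of 28.8 kcal/mol. How far such an estimate carries, the members show: left out in turn and given the median of the others, they are missed by 4.4 kcal/mol on the mean; for 31% of them the estimate lies within two kcal/mol. Made without this reaction, the estimate is 29.0 kcal/mol. Computed for this reaction itself, the barrier is 23.7 kcal/mol. Among the card's barriers this one lies inside the span that holds eight of ten. At 5.3 kcal/mol too high, the estimate's miss is larger than the card's mean error of 4.4 kcal/mol. At the saddle point, C7-C8 measures 2.11 Å to 2.20 Å in eight of ten of the card's reactions, 2.16 Å by the card's estimate and 2.09 Å in the calculation. The saddle point is central, judged by how far the bond changes have come.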